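What changes between the two sides of this step, and by how much?

Start with the ring of atoms in which the bonds change, and read it off the reaction as drawn: `C[B:1](C)[O:9][C:2](CC#N)=[CH2:5].C[CH:6]=[O:7]>>C[B:1](C)[O:7][C@@H:6](C)[CH2:5][C:2](CC#N)=[O:9]`. As drawn, from left to right, this step is an aldol addition of a boron enolate to an aldehyde over a ring of six in which boron passes from the enolate's oxygen to the aldehyde's.

B1, O9, C2, C5, C6 and O7 are the six ring atoms, and on the left side they are split over two molecules. One is the enolate `[CH2:5]=[C:2](CC#N)[O:9][B:1](C)C`. In it C2 and C5 share a double bond, C5 is a methylene end, C2 carries a cyanomethyl group, and B1, bonded to O9, carries two methyl groups. The other is the aldehyde `C[CH:6]=[O:7]`, in which C6 carries one methyl group and one hydrogen and is doubly bonded to O7. On the right side stands a single molecule, `C[B:1](C)[O:7][C@@H:6](C)[CH2:5][C:2](=[O:9])CC#N`. Two bonds are new there: C5-C6 forms between the methylene end and the aldehyde's carbon, and B1-O7 forms between boron and the aldehyde's oxygen. One bond is gone: O9-B1 breaks. Three further bonds change their drawn order. C2-O9 rises to a double bond, the carbonyl of a ketone. C5-C2 drops to a single bond. O7-C6 drops to a single bond. In the product C6 is a stereocentre, drawn with one configuration.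

The class is one in which two molecules become one; both reaction energies are differences between the separate, relaxed molecules of the two sides, product side less reactant side; the level is B3LYP-D3(BJ)/def2-SVP in the gas phase, for geometries and harmonic frequencies too; each species counts as an ideal gas at 1 atm, 298.15 K; what is called the entropy term is minus the temperature times the change of entropy: plus where entropy is lost, minus where it is gained. In electronic energy the reaction energy is -31.1 kcal/mol, in free energy -14.0 kcal/mol: this step's correction comes to +17.1 kcal/mol. By itself the entropy term is +13.8 kcal/mol: of two molecules' translation and rotation only one molecule's is left in the product; the rest of the correction, +3.3 kcal/mol, is zero-point energy and thermal enthalpy. Over 30,148 computed steps of every class in which two molecules become one (up to 28 non-hydrogen atoms), the corrections have their median at +18.1 kcal/mol; +16.0 kcal/mol to +19.8 kcal/mol holds four in five; so the rule by the count of molecules reads, for a step of no known class: its electronic reaction energy plus 18.1 kcal/mol, with 2.1 kcal/mol as the margin. That margin comes from the classes counted, most of them cycloadditions, and does not hold for every class: many steps that join two molecules add only about 15 kcal/mol. Among 70 counted steps of this class the median correction is +16.3 kcal/mol; +15.0 kcal/mol to +16.9 kcal/mol holds four in five; this step lies over that range. The reaction energy in free energy of a further step of this class is estimated as its electronic reaction energy plus 16.3 kcal/mol, the margin being 1.3 kcal/mol, that range's farthest reach from its median, which covers at least four in five of the counted steps; what the margin covers is the correction's spread, not the error of a reaction energy. This step by the count of molecules: -13.0 kcal/mol, against -14.0 kcal/mol from the calculation, a gap of 1.0 kcal/mol, inside the count's margin of 2.1 kcal/mol. With the class known, -31.1 kcal/mol plus 16.3 kcal/mol comes to -14.8 kcal/mol, which leaves 0.8 kcal/mol to the computed -14.0 kcal/mol, inside the class's margin of 1.3 kcal/mol; on this step the class's rule is the closer of the two; a step beyond the end of the class's range that lies nearer the median can still lie inside the class's margin, which is that range's longer side.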